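Question: for `C/[N:3]=[CH:1]/[N-:4][N+:7]#[C:9]c1ccccc1Cl>>C[n:3]1[cH:1][n:4][n:7][c:9]1-c1ccccc1Cl`, how high is the barrier at each level of theory on the same set of optimised structures, and what does going from the level of those structures to each other level do to it?

One bond has to be made, C9-N3, and the drawing shows none that has to be broken. In the reactant N3 carries the methyl group and is doubly bonded to C1. C1 is singly bonded to N4, which bears the formal negative charge. N4 is joined to N7, which bears the formal positive charge, and N7 is triply bonded to C9, the carbon that carries the chlorophenyl ring. The chain N3, C1, N4, N7, C9 has five atoms, so joining its two ends closes a five-membered ring, and the product carries no formal charges. C9-N7, drawn triple in the reactant, C1-N3, drawn double, and N4-C1, drawn single, stand in the ring of the product.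

As drawn, from left to right, this step is a ring closure of an N-imidoyl nitrile imine to a 4H-1,2,4-triazole.

The saddle point and the minima on both sides were optimised at B3LYP-D3(BJ)/def2-SVP in gas phase, and every other level here is a single point on those structures. What does each of those levels do to the barrier? What barrier stands at each, and what reaction energy? As the convention for what comes next, unless something else is named, an energy here is an electronic energy at B3LYP-D3(BJ)/def2-SVP in the gas phase and a barrier is counted from the reactant at its lowest located minimum.

Begin with the dispersion term: at B3LYP-D3(BJ)/def2-SVP, in electronic energy, the D3(BJ) dispersion term lowers the barrier, counted from the reactant at its lowest located minimum, by 1.9 kcal/mol. Next comes a change of basis set on the same functional: set against B3LYP-D3(BJ)/def2-SVP, B3LYP-D3(BJ)/6-31G(d)//B3LYP-D3(BJ)/def2-SVP lowers the barrier, counted from the reactant at its lowest located minimum, by 1.4 kcal/mol; both barriers are in electronic energy in the gas phase. Then functional and basis set change at once: set against B3LYP-D3(BJ)/def2-SVP, ωB97M-V/def2-TZVP//B3LYP-D3(BJ)/def2-SVP lowers the barrier, counted from the reactant at its lowest located minimum, by 1.3 kcal/mol; both barriers are in electronic energy in the gas phase.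

Now the barriers themselves. Level after level on the same structures (the saddle point and the minima on both sides, from B3LYP-D3(BJ)/def2-SVP), the barrier in electronic energy above the reactant at its lowest located minimum in the gas phase reads 6.7 kcal/mol at B3LYP-D3(BJ)/def2-SVP, 8.6 kcal/mol at B3LYP/def2-SVP, 5.3 kcal/mol at B3LYP-D3(BJ)/6-31G(d) and 5.4 kcal/mol at ωB97M-V/def2-TZVP.

The product end of the path takes the same order of levels. The geometry's own level gives a reaction energy that comes to -51.8 kcal/mol between the reactant and the product, each at its lowest located minimum, in electronic energy at B3LYP-D3(BJ)/def2-SVP in the gas phase. The single point on the same structures with the dispersion term left out gives a reaction energy that comes to -48.0 kcal/mol between the reactant and the product, each at its lowest located minimum, in electronic energy at B3LYP/def2-SVP//B3LYP-D3(BJ)/def2-SVP in the gas phase. With the other basis set, the step comes to a reaction energy that comes to -53.2 kcal/mol between the reactant and the product, each at its lowest located minimum, in electronic energy at B3LYP-D3(BJ)/6-31G(d)//B3LYP-D3(BJ)/def2-SVP in the gas phase. The remaining single point has a reaction energy that comes to -61.1 kcal/mol between the reactant and the product, each at its lowest located minimum, in electronic energy at ωB97M-V/def2-TZVP//B3LYP-D3(BJ)/def2-SVP in the gas phase.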